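`COC[C@@H:8](C)[C:1]#[N:4]`

What does swapping the group on C8 do to a cyano group that has to turn itself round on that same carbon?

Notes to self on this pair. The reaction is `COC[C@@H:8](C)[C:1]#[N:4]>>COC[C@@H:8](C)[N+:4]#[C-:1]` for the methoxymethyl member and `CC(=O)[C@@H:8](C)[C:1]#[N:4]>>CC(=O)[C@@H:8](C)[N+:4]#[C-:1]` for the acetyl member. In both, the cyano group starts out attached to C8 through C1 and ends up attached through N4. Two bonds change: C8-C1 breaks and C8-N4 forms. C1 and N4 stay joined throughout, and at the transition state the three reacting atoms C8, C1 and N4 make a three-membered ring.

The one change: C8 carries a methoxymethyl group in `COC[C@@H:8](C)[C:1]#[N:4]` and an acetyl group in `CC(=O)[C@@H:8](C)[C:1]#[N:4]`. The methyl group and the hydrogen on C8 are untouched. The varied group sits directly on an atom that gives up one bond and takes on another.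

The open questions. How high is the barrier, and does it move between the two members? How far has each of the two bonds come at the saddle point? What charge sits on C8, the atom that carries the varied group? Where does the step end in energy?

Convention for the energies: what follows is electronic energy at ωB97M-V/def2-TZVP on geometries from B3LYP-D3(BJ)/def2-SVP in the gas phase wherever nothing else is named, with each barrier counted from the minimum at the reactant end of the path. For the barrier, the calculation gives that the barrier of the acetyl member and that of the methoxymethyl member lie 0.7 kcal/mol apart, which counts as about the same. With the values side by side, the barrier for the methoxymethyl member, 56.9 kcal/mol, and that for the acetyl member, 56.2 kcal/mol, are about the same.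

Now the transition states. For reading them, bond orders are Wiberg bond orders in the IAO basis and charges are IAO charges, at B3LYP-D3(BJ)/def2-SVP. The varied group stands on C8. Both changing bonds involve C8, and I take the breaking one to start. In the methoxymethyl member, C8-C1 has covered 56% of the way to its product bond order at the transition state of the methoxymethyl member, and C8-N4 has covered 45% of the way to its product bond order. In the acetyl member, C8-C1 has covered 56% of the way to its product bond order at the transition state of the acetyl member, and C8-N4 has covered 44% of the way to its product bond order. On the position along the path, this level finds that the transition state is central in both members.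

Setting the two saddle points against each other, the calculation gives that the two members are about the same in the share of its change in bond order that C8-N4 has made, the share of its change in bond order that C8-C1 has made, the charge on C1 and the charge on N4, all at the transition state. That leaves C8 itself. What happens to its charge? At this level, the charge on C8 at the transition state of the acetyl member, -0.01 e, is more negative than that at the transition state of the methoxymethyl member, 0.04 e.

Then the end of the step. The product is `[C-:1]#[N+:4][C@H:8](C)COC` in one case and `[C-:1]#[N+:4][C@H:8](C)C(C)=O` in the other, each drawn with a formal positive charge on N4 and a formal negative charge on C1. At this level, the reaction energy in electronic energy between the minima at the two ends of the path at ωB97M-V/def2-TZVP//B3LYP-D3(BJ)/def2-SVP in the gas phase for the methoxymethyl member, 19.1 kcal/mol, and that for the acetyl member, 19.7 kcal/mol, are about the same.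

One check for later, the barriers at the level of the geometries. The calculation gives a barrier of 62.2 kcal/mol at B3LYP-D3(BJ)/def2-SVP for the methoxymethyl member and a barrier of 61.2 kcal/mol at B3LYP-D3(BJ)/def2-SVP for the acetyl member.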